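`COC[C@@H:3]1[C:1](=O)[C:9](C)=[C:4]1C`

The reactant is a ring of four carbon atoms, and each of them carries a substituent. C1 is the carbonyl carbon and bears the carbonyl oxygen. C3, its neighbour on one side, is a saturated stereocentre with one hydrogen and a methoxymethyl group. That group is joined to C3 through its methylene carbon, so the ether oxygen stands one atom away from the ring. C9, the neighbour of C1 on the other side, bears a methyl group. C4 lies between C9 and C3, bears a second methyl group, and is joined to C9 by the double bond of the ring.

The step as drawn is `COC[C@@H:3]1[C:1](=O)[C:9](C)=[C:4]1C>>COC/[CH:3]=[C:4](/C)[C:9](C)=[C:1]=O`. On the right of the arrow the ring is gone and an open chain stands in its place. One bond breaks: C1-C3, the ring bond between the carbonyl carbon and the saturated carbon. No bond forms between atoms that were apart. C4-C3 rises to a double bond and C1-C9 rises to a double bond, while C9-C4 drops to a single bond. The carbonyl oxygen stays on C1, the methoxymethyl group stays on C3, and the two methyl groups stay on C4 and C9.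

The step drawn here, read from left to right, is an electrocyclic ring opening of a cyclobutenone to a vinylketene.

From these structures the forecaster reasoned that a carbon-carbon single bond would have to break before the new pi bonds were formed, and it judged this cost to be what would keep the barrier up. The alkyl group on the breaking carbon should do the most to lower that barrier through weak donation into the stretching bond. The forecaster judged a value for the barrier from these two effects. The forecaster pictured a ring traded for a conjugated ketene and expected the reaction to be close to thermoneutral, so the transition state should sit about midway along the path. The forecaster assumed that the bond breaking and the pi reorganization would be synchronous, so the path should rise and fall smoothly in one stage.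

The path can now be followed from the reactant end, and two conventions come into use. For the energies, unless something else is named, an energy here is an electronic energy at B3LYP-D3(BJ)/def2-SVP in the gas phase, and a barrier is counted from the minimum at the reactant end of the path. For the bonds, by bond order is meant the Wiberg bond order in the IAO basis, by charge the IAO charge.

The bond to watch along the climb is C1-C3, the ring bond that is lost. 27% into the stretch of the path in which the bonds change, the electronic energy at B3LYP-D3(BJ)/def2-SVP in the gas phase stands at 19.7 kcal/mol above the minimum at the reactant end of the path; C1-C3 is 1.86 Å long (bond order 0.69).

Next in view is the top of the climb. Where on the stretch does it lie? The transition state comes at 54% of the stretch of the path in which the bonds change. At this saddle point the calculation finds a barrier of 26.6 kcal/mol in electronic energy above the minimum at the reactant end of the path at B3LYP-D3(BJ)/def2-SVP in the gas phase. Beside this value stands a barrier of 29.3 kcal/mol in electronic energy above the minimum at the reactant end of the path at ωB97M-V/def2-TZVP//B3LYP-D3(BJ)/def2-SVP in the gas phase. As to the height of the climb, the blind forecast of 27.0 kcal/mol for the barrier in electronic energy above the minimum at the reactant end of the path at B3LYP-D3(BJ)/def2-SVP in the gas phase was 0.4 kcal/mol too high, which counts as a hit.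

How far has the breaking bond come on the same scale? C1-C3 reaches half of its change at 47% of the stretch of the path in which the bonds change. For the position of the saddle point, the blind forecast that the transition state would be central does not hold: judged by how far the bond changes have come, the transition state is late. The forecast that the path would run in one stage holds: the path runs in one stage.

Beyond the saddle point the same bond stays in view, now on the descent. 72% into the stretch of the path in which the bonds change, the electronic energy at B3LYP-D3(BJ)/def2-SVP in the gas phase stands at 23.8 kcal/mol above the minimum at the reactant end of the path; C1-C3 is 2.32 Å long (bond order 0.21). At 72% of that stretch the path is not yet at its end: the energy there lies 19.4 kcal/mol above the minimum at the product end of the path. The step has a reaction energy in electronic energy between the minima at the two ends of the path at B3LYP-D3(BJ)/def2-SVP in the gas phase that comes to 4.4 kcal/mol. At this level, and between these minima, the step is more uphill than the forecaster's guess of close to thermoneutral.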